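`C/[CH:8]=[CH:6]/[CH:5]=[CH2:4].O=C[C:3](F)=[CH2:9]`

Question: what does exchanging the methyl group on C8 of the diene for a methoxy group do to the barrier and to the transition state of this cycloaddition?

The reaction as drawn for the methyl member is `C/[CH:8]=[CH:6]/[CH:5]=[CH2:4].O=C[C:3](F)=[CH2:9]>>C[C@H:8]1[CH:6]=[CH:5][CH2:4][C@:3](F)(C=O)[CH2:9]1`. The second partner, `[CH2:9]=[C:3](F)C=O`, carries a fluorine atom and a formyl group on C3, while C9 is a methylene end. The diene `[CH2:4]=[CH:5]/[CH:6]=[CH:8]/C` has a methylene end at C4 and the methyl group at C8. In `[CH2:4]=[CH:5]/[CH:6]=[CH:8]/OC` a methoxy group stands on C8 in its place, joined through its oxygen. The change therefore sits directly on an atom that gains a bond. Two bonds form, C4-C3 and C8-C9, and they close a ring of six carbon atoms. C5-C6 rises to a double bond. C3-C9, C4-C5 and C6-C8 drop to single bonds.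

The forecaster reasoned that the methoxy group would be a strong donor on C8. It thought the methyl group would be only a weak one. The forecaster expected the formyl group and the fluorine to make the dienophile electron-poor. It reasoned that a more nucleophilic diene would react faster with such a partner. The methoxy member should thus show the lower barrier. The forecaster also expected a definite size for that gap.

What follows is electronic energy at ωB97M-V/def2-TZVP on geometries from B3LYP-D3(BJ)/def2-SVP in the gas phase, with each barrier counted from the separated molecules, wherever nothing else is named. Concerning the direction of the effect, the blind forecast that the methoxy member would have the lower barrier does not hold: the barrier in electronic energy above the separated molecules at ωB97M-V/def2-TZVP//B3LYP-D3(BJ)/def2-SVP in the gas phase for the methyl member, 17.5 kcal/mol, is lower than that for the methoxy member, 18.8 kcal/mol. The blind forecast of 3.5 kcal/mol for the gap by which the methoxy member would lie below the other, both barriers taken in electronic energy above the separated molecules at ωB97M-V/def2-TZVP//B3LYP-D3(BJ)/def2-SVP in the gas phase, came out 4.8 kcal/mol too large. Between the two members themselves, the barrier in electronic energy above the separated molecules at ωB97M-V/def2-TZVP//B3LYP-D3(BJ)/def2-SVP in the gas phase of the methoxy member lies 1.3 kcal/mol above that of the methyl member. For a second reading of the same pair, the barrier in electronic energy above the separated molecules at B3LYP-D3(BJ)/def2-SVP in the gas phase for the methyl member, 10.9 kcal/mol, is lower than that for the methoxy member, 12.8 kcal/mol.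

The two transition states come next, one bond at a time. Each is exo, with the formyl group s-cis about its bond to the reacting C3-C9 double bond, and the reacting atoms form a ring of six atoms. By bond order is meant the Wiberg bond order in the IAO basis, by charge the IAO charge, at B3LYP-D3(BJ)/def2-SVP. The transition state is early in both members. The changed group stands on C8, and the next bond to ask about is C8-C9. The two members are about the same in the C8-C9 distance, the charge on C4 and the charge on C3, all at the transition state. The other new bond, C4-C3, lies at the opposite end of the diene from the changed group. Here the calculation has C4-C3 at 2.31 Å at the transition state of the methoxy member and C4-C3 at 2.46 Å at the transition state of the methyl member, and in direct comparison, C4-C3 at the transition state of the methoxy member, 2.31 Å, is shorter than that bond at the transition state of the methyl member, 2.46 Å.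

Each member can then be read on its own. Inside the methyl member, C4-C3 at the transition state of the methyl member, 2.46 Å, is longer than C8-C9, 2.08 Å, and at the transition state of the methyl member, C8-C9 is further along than C4-C3. Inside the methoxy member, C8-C9 at the transition state of the methoxy member, 2.11 Å, is shorter than C4-C3, 2.31 Å.

The atom that carries the changed group remains to be looked at. On that atom, the charge on C8 at the transition state of the methyl member, -0.08 e, is more negative than that at the transition state of the methoxy member, 0.10 e. Where the step ends, the reaction energy in electronic energy between the separate, relaxed molecules of the two sides at ωB97M-V/def2-TZVP//B3LYP-D3(BJ)/def2-SVP in the gas phase for the methoxy member, -42.8 kcal/mol, is higher than that for the methyl member, -47.0 kcal/mol.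

Does the C4-C3 distance at the transition state go along with the barrier in this pair?

In this pair the lower barrier in electronic energy above the separated molecules at ωB97M-V/def2-TZVP//B3LYP-D3(BJ)/def2-SVP in the gas phase goes with the longer C4-C3 distance at the transition state.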